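Question: for the hydrogen shift `C[C@H:6](c1ncco1)/[CH:4]=[CH:3]\[CH:2]=[CH2:5]>>C/[C:6](c1ncco1)=[CH:4]/[CH:3]=[CH:2]\[CH3:5]`, what does "the barrier" amount to, and how does the figure depend on how it is quoted?

Answer. Start with the groups around the reacting atoms in `C[C@H:6](c1ncco1)/[CH:4]=[CH:3]\[CH:2]=[CH2:5]`. C6 carries four different things: a methyl group, an oxazole ring attached through the ring carbon that lies between oxygen and nitrogen, the hydrogen H6, and the chain carbon C4. From C4 the chain runs through C3 and C2 to the terminal methylene carbon C5, with double bonds drawn at C4-C3 and C2-C5. In the product `C/[C:6](c1ncco1)=[CH:4]/[CH:3]=[CH:2]\[CH3:5]`, the former H6 sits on C5, which has turned into a methyl group, and C6 has no hydrogen left.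

The bond changes can be read off directly. H6-C6 breaks and H6-C5 forms. C6-C4 rises to a double bond and C3-C2 rises to a double bond. C4-C3 drops to a single bond and C2-C5 drops to a single bond. The diene unit thus moves one position along the chain, and in the product it adjoins the oxazole ring.

Three questions are open. How high is the saddle point above the starting diene? What do other levels of theory give for the same geometries? Does a continuum solvent move the figure?

An energy needs a convention, which is this: barriers are counted from the reactant at its lowest located minimum; unless something else is named they are given in electronic energy, in the gas phase, at ωB97M-V/def2-TZVP//B3LYP-D3(BJ)/def2-SVP. For the hydrogen transfer the calculation finds a 38.9 kcal/mol barrier in electronic energy above the reactant at its lowest located minimum at ωB97M-V/def2-TZVP//B3LYP-D3(BJ)/def2-SVP in the gas phase.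

Now the level of theory. With the saddle point and the minima on both sides kept as optimised at B3LYP-D3(BJ)/def2-SVP, the barrier in electronic energy above the reactant at its lowest located minimum in the gas phase comes to 33.3 kcal/mol at B3LYP-D3(BJ)/def2-SVP, 38.1 kcal/mol at M06-2X/6-311+G(d,p), 37.2 kcal/mol at M06-2X/6-31G(d), 38.5 kcal/mol at ωB97X-D/def2-TZVP and 38.9 kcal/mol at ωB97M-V/def2-TZVP. Each of these can be set against the level of the geometry itself. Going from B3LYP-D3(BJ)/def2-SVP to M06-2X/6-31G(d)//B3LYP-D3(BJ)/def2-SVP, in electronic energy in the gas phase, raises the barrier, counted from the reactant at its lowest located minimum, by 4.0 kcal/mol. With the other basis set for that functional, going from B3LYP-D3(BJ)/def2-SVP to M06-2X/6-311+G(d,p)//B3LYP-D3(BJ)/def2-SVP, in electronic energy in the gas phase, raises the barrier, counted from the reactant at its lowest located minimum, by 4.9 kcal/mol. For the third of them, going from B3LYP-D3(BJ)/def2-SVP to ωB97X-D/def2-TZVP//B3LYP-D3(BJ)/def2-SVP, in electronic energy in the gas phase, raises the barrier, counted from the reactant at its lowest located minimum, by 5.2 kcal/mol.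

The medium comes at the end, with two solvents, each in two continuum models. For toluene, going from the gas phase to a conductor-like polarizable continuum model of toluene at B3LYP-D3(BJ)/def2-SVP, in electronic energy, moves the barrier, counted from the reactant at its lowest located minimum, by 0.3 kcal/mol, which counts as about the same. In the second toluene model, going from the gas phase to the SMD (solvation model based on density) continuum model of toluene at B3LYP-D3(BJ)/def2-SVP, in electronic energy, moves the barrier, counted from the reactant at its lowest located minimum, by 0.0 kcal/mol, which counts as about the same. For acetonitrile, going from the gas phase to a conductor-like polarizable continuum model of acetonitrile at B3LYP-D3(BJ)/def2-SVP, in electronic energy, moves the barrier, counted from the reactant at its lowest located minimum, by 0.5 kcal/mol, which counts as about the same. Finally, going from the gas phase to the SMD (solvation model based on density) continuum model of acetonitrile at B3LYP-D3(BJ)/def2-SVP, in electronic energy, moves the barrier, counted from the reactant at its lowest located minimum, by 0.3 kcal/mol, which counts as about the same.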